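What actually changes when the silyl group in this compound moves, and how high is the barrier to that move?

Begin with what sits on the reacting atoms in the reaction as drawn, `COC[C:7](=[O:1])/[CH:3]=[C:4](/C)[O:2][SiH:9](C)C>>COC/[C:7]([O:1][SiH:9](C)C)=[CH:3]/[C:4](C)=[O:2]`. On the left, C7 is a carbonyl carbon: it carries O1 through a double bond, a methoxymethyl group, and C3. C3 bears one hydrogen and is double-bonded to C4. C4 carries a methyl group and O2, and O2 is joined by a single bond to Si9. Si9 in turn carries one hydrogen and two methyl groups. So the chain runs O1, C7, C3, C4, O2, with the silicon on the oxygen at one end and a carbonyl oxygen at the other.

Now read the right-hand side. Si9 stands on O1, and O2 is the carbonyl oxygen on C4. The methyl group is still on C4, the methoxymethyl group is still on C7, and the hydrogen and the two methyl groups are still on Si9. So the silicon has crossed from one oxygen to the other within the same molecule. One bond forms, O1-Si9, and one bond breaks, O2-Si9. The double bonds of the chain trade places as well: the left side has them at O1-C7 and C3-C4, the right side at C7-C3 and C4-O2. The product is thus the same kind of structure as the reactant with its ends exchanged: the silylated oxygen now stands on the carbon with the methoxymethyl group, and the carbonyl stands on the carbon with the methyl group.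

How high is the saddle point between these two structures?

No structure was relaxed in a solvent: each number there rests on single points at the gas-phase geometries and is set against the gas phase; energies are electronic, at B3LYP-D3(BJ)/def2-SVP, the barrier counted from the minimum at the reactant end of the path; 0.5 kcal/mol or less counts as about the same. The calculation gives a barrier of 6.8 kcal/mol in the gas phase. In the conductor-like model acetonitrile lowers the barrier by 0.8 kcal/mol and toluene lowers it by 0.4 kcal/mol: the second counts as about the same as in the gas phase. In SMD acetonitrile lowers the barrier by 1.2 kcal/mol and toluene lowers it by 0.5 kcal/mol: the second counts as about the same as in the gas phase. For each solvent the two continuum models, the conductor-like one and SMD, give barriers within 0.5 kcal/mol of each other. The charges are IAO charges.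

O1 and O2 are the oxygens at the ends of the chain, Si9 is the silicon, and C7, C3 and C4 are the carbons between the oxygens; at these atoms the O1-Si9 bond forms, the O2-Si9 bond breaks, C7-C3 and C4-O2 each rise to a double bond, and O1-C7 and C3-C4 each drop to a single bond.

Signs aside, the labelled atoms bear about as much charge at the transition state as at the reactant end of the path. Take 100 steps computed alike whose labelled atoms bear about as much charge, signs aside, at the transition state: acetonitrile in the conductor-like model lowers the barrier in 51 of them, leaves it about the same in 33 and raises it in 16; this step is among the 51 with the lower barrier; in SMD acetonitrile lowers this step's barrier.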